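One exchange of bonds defines this case: `[Rh+2:4]<-1<-2<-3<-4(<-[cH]5[cH-]1[cH]2[cH]4[cH]35)([O:5]C(=[O:3])C(C)(C)C)<-[n:6]1c(cc(O)c2c1cc(OC)cc2O)-c1[cH:1]c(ccc1)-c1ccccc1>>[Rh+2:4]<-1<-2<-3<-45(<-[O:5]=C([OH:3])C(C)(C)C)(<-[cH-]6[cH]4[cH]3[cH]2[cH]16)<-[n:6]1c(cc(O)c2c(cc(OC)cc12)O)-c1cccc([c:1]15)-c1ccccc1`. In the drawing Rh4-C1 and H1-O3 form while C1-H1 breaks. An arrow in the drawing shows a ligand atom that lends electrons to the metal, and arrows from neighbouring carbons stand for one side-on hold. What happens here is a carbon-hydrogen cleavage at rhodium in which a bound carboxylate takes the hydrogen. In the starting complex Rh4 carries cyclopentadienyl and pivalate, the pivalate resting on the metal through O5 with O3 free. N6 of a quinoline ring completes the set around the metal; the ring carbon beside N6 carries the aryl ring, whose C1 sits between that link and a phenyl group. At the start C1 touches Rh4, though no bond is drawn. The system is a singly charged cation, treated without a counterion. Opening the carboxylate chelate comes before this step and is not in the barrier. Both geometries and energies were obtained with OrbMol v2, which is a neural network potential.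

The forecaster had the kind of step, the drawing and a short note on the start, and no number. It read the cationic cyclopentadienyl rhodium centre as electrophilic enough to draw in the C1-H1 bond, with much of the approach already paid for by the contact at C1, and it took O3 of the pivalate, enriched by the tert-butyl group, as a good internal base for one concerted passage. The main cost, in its view, lay in the quinoline ligand, whose ring edge beside N6 crowded the cyclopentadienyl ring and whose aryl ring had to twist toward the quinoline plane to close the metallacycle. The phenyl group beside C1 and the remote hydroxy and methoxy groups seemed minor to it, the latter only making N6 a better donor and the metal a little less electrophilic. Those costs led it to a moderate barrier. For the overall energy it weighed a strong ionic rhodium-carboxylate bond against a rhodium-aryl bond plus a neutral acid held weakly through O5, and it judged the gas-phase result roughly thermoneutral to slightly uphill. It pictured the saddle point as fairly late in the hydrogen transfer, with the metal-carbon bond already almost formed.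

The calculation then follows the atoms through the transition state, and each verdict on the forecast comes with the quantity it concerns. Rh4-C1 passes from 2.42 Å in the reactant form to 2.18 Å in the transition structure and to 2.03 Å in the product form, and Rh4-O5 moves from 2.03 Å in the reactant form to 2.08 Å at the transition state and to 2.15 Å in the product form. The guess for Rh4-C1 at the saddle, 2.20 Å, ended up 0.02 Å too long. In the reactant form C1-H1 is 1.10 Å, at the saddle point 1.29 Å, and H1-O3 goes from 1.36 Å at the saddle point to 0.98 Å in the product form. The guess for C1-H1 in the transition structure, 1.36 Å, came out 0.07 Å too long. At the transition state the angle C1-H1-O3 comes to 166°, and Rh4-N6 is 2.10 Å at the saddle, against 2.10 Å in the reactant form and 2.09 Å in the product form. The angle O5-Rh4-C1 is 100° in the transition structure, and the angle N6-Rh4-C1 goes from 78° at the saddle point to 79° in the product form. OrbMol v2 aims to copy ωB97M-V/def2-TZVPD, and a small network taught at this level on like steps corrected its electronic energies. Zero-point energy is left out of the electronic energies, and a hydrogen moves in this step. Counting starts at the starting form, with gas-phase electronic energy. The computation finds a barrier that comes to 4.1 kcal/mol. The path began from one initial conformer. On the barrier the forecaster offered 13.0 kcal/mol, which is 8.9 kcal/mol too high. The end lies 12.7 kcal/mol below the start, and the profile carries a return barrier of 16.8 kcal/mol. On the end minus the start the forecaster offered 3.0 kcal/mol, which is 15.7 kcal/mol too high. Only this step of the cycle was calculated.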